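In `C#C[C:7](C)([C:9](=C)C)[CH2:6][CH:5]=O>>C#C[C:7](C)=[CH2:6].C=[C:9](C)[CH:5]=O` the bond C9-C5 has to form, C9-C7 and C5-C6 have to break, and C7-C6 rises to a double bond. In the reactant, C7 carries a methyl group, an ethynyl group, the alkene carbon C9 and the methylene carbon C6, and C6 in turn carries the aldehyde carbon C5. C9 thus moves from C7 to C5, and one molecule becomes two: one fragment keeps C7 and C6 with the ethynyl group, and the other holds C9 and the aldehyde group. At the saddle point the reacting atoms form a ring of four atoms. The saddle point and the minima on both sides were optimised at B3LYP-D3(BJ)/def2-SVP in the gas phase; B3LYP/def2-SVP and M06-2X/def2-TZVP enter as single points on those structures. How high is the barrier at the level of the geometry, what do the two single points give for this saddle point, and how far does each stand from the geometry's own number? What follows is electronic energy at B3LYP-D3(BJ)/def2-SVP in the gas phase wherever nothing else is named, with each barrier counted from the minimum at the reactant end of the path.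

The calculation gives a barrier in electronic energy above the minimum at the reactant end of the path at B3LYP-D3(BJ)/def2-SVP in the gas phase that comes to 70.5 kcal/mol. The first single point shares its basis set with the level of the geometry and carries a barrier in electronic energy above the minimum at the reactant end of the path at B3LYP/def2-SVP//B3LYP-D3(BJ)/def2-SVP in the gas phase that comes to 71.5 kcal/mol. Next, the single point with a new functional and a new basis set yields a barrier in electronic energy above the minimum at the reactant end of the path at M06-2X/def2-TZVP//B3LYP-D3(BJ)/def2-SVP in the gas phase that comes to 77.2 kcal/mol.

Now the two ends of the path. The level of the geometry assigns the step a 10.7 kcal/mol reaction energy in electronic energy between the minima at the two ends of the path at B3LYP-D3(BJ)/def2-SVP in the gas phase. The two single points, in the same order, assign it an 8.9 kcal/mol reaction energy in electronic energy between the minima at the two ends of the path at B3LYP/def2-SVP//B3LYP-D3(BJ)/def2-SVP in the gas phase and a 12.7 kcal/mol reaction energy in electronic energy between the minima at the two ends of the path at M06-2X/def2-TZVP//B3LYP-D3(BJ)/def2-SVP in the gas phase.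

How far does each single point stand from the level of the geometry? Taking the levels in the same order, at B3LYP-D3(BJ)/def2-SVP, in electronic energy, the D3(BJ) dispersion term moves the barrier, counted from the minimum at the reactant end of the path, by 1.0 kcal/mol, which counts as about the same. For the second single point, set against B3LYP-D3(BJ)/def2-SVP, M06-2X/def2-TZVP//B3LYP-D3(BJ)/def2-SVP raises the barrier, counted from the minimum at the reactant end of the path, by 6.7 kcal/mol, both in electronic energy in the gas phase.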